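I start with what is drawn. Here is the ethyl member as a reaction: `CC/[CH:6]=[N+:5](/C)[CH2-:1].CC[C:4]#[CH:8]>>CC[C@@H:6]1[N:5](C)[CH2:1][C:4](CC)=[CH:8]1`. I take the azomethine ylide `CC/[CH:6]=[N+:5](/C)[CH2-:1]` atom by atom. C1 is a methylene end with a formal negative charge. N5 bears the formal positive charge and a methyl group. C6 is double bonded to N5 and carries one hydrogen and the ethyl group. C1 and C6 are the two ends of the ylide, with N5 between them.

Now the alkyne, `CC[C:4]#[CH:8]`. C4 carries an ethyl group. C8 carries a hydrogen. This partner is the same in all four members.

What must change? Two bonds form: C6-C8 and C1-C4. The triple bond C8-C4 drops to a double bond. In the ethyl member, C6-N5 drops to a single bond. The drawn product `CC[C:4]1=[CH:8][C@H:6](CC)[N:5](C)[CH2:1]1` has a five-membered ring of C1, N5, C6, C8 and C4. I am content with that skeleton.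

Now the difference between the members. It sits on C6, a reacting atom, directly beside one of the new bonds. C1 stands two bonds away from C6, through N5. The other ylides are the acetyl member `[CH2-:1]/[N+:5](C)=[CH:6]\[C:3](C)=O`, the vinyl member `C=C/C=[N+](\[CH2-])C` and the isopropyl member `[CH2-]/[N+](C)=C\C(C)C`.

I sort them as drawn. Ethyl reaches C6 through a methylene carbon. Isopropyl reaches C6 through a carbon with two methyl groups. Those two have no multiple bond in the group. Vinyl and acetyl each have a double bond on the atom bound to C6. In vinyl it joins two carbons. In acetyl, C3 is the carbonyl carbon bound to C6, and its double bond goes to oxygen.

The transition states have shapes of their own. In the ethyl, vinyl and isopropyl members the reacting atoms form a ring of five atoms. The acetyl member is s-cis, with its oxygen on the same side of its bond to C6 as the double bond C6-N5.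

What would one expect from these structures alone? The forecaster reasoned that the filled orbital of the ylide would carry the reaction with this plain alkyne. The forecaster reasoned that an alkyl group on C6 would push electron density toward that end and keep the dipole reactive. The forecaster thought that the smallest such group would give the lowest barrier, and that this would be ethyl. Isopropyl should come second, with its extra branch beside the forming bond raising the barrier slightly. The forecaster expected that vinyl would lose its conjugation as C6 turned tetrahedral, and that it would stand above both alkyl cases. The forecaster argued that acetyl would stabilize the starting ylide most strongly, and that this would give it the highest barrier.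

I need terms before any energy. Throughout, energies are given in electronic energy at ωB97M-V/def2-TZVP//B3LYP-D3(BJ)/def2-SVP in the gas phase and a barrier is counted from the separated molecules, unless something else is named.

The barriers come next. The blind forecast that the barriers would rise in the order the ethyl member, the isopropyl member, the vinyl member and the acetyl member does not hold: in rising order of the barrier in electronic energy above the separated molecules at ωB97M-V/def2-TZVP//B3LYP-D3(BJ)/def2-SVP in the gas phase: the isopropyl member, 1.5 kcal/mol; the vinyl member, 2.8 kcal/mol, and the ethyl member, 3.0 kcal/mol, about the same; the acetyl member, 7.5 kcal/mol. The span I keep in mind is a range of 6.0 kcal/mol between the lowest and the highest value of the barrier in electronic energy above the separated molecules at ωB97M-V/def2-TZVP//B3LYP-D3(BJ)/def2-SVP in the gas phase in the series.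

Which other quantity moves with these barriers? I take one at a time, and I begin with the energy of the whole reaction. Across the members, in rising order of the reaction energy in electronic energy between the separate, relaxed molecules of the two sides at ωB97M-V/def2-TZVP//B3LYP-D3(BJ)/def2-SVP in the gas phase: the isopropyl member, -86.8 kcal/mol; the ethyl member, -85.5 kcal/mol; the vinyl member, -81.7 kcal/mol; the acetyl member, -71.0 kcal/mol.

Does the reaction energy go along with the barrier here?

Among the four members, in every pair that differs in both, the lower barrier in electronic energy above the separated molecules at ωB97M-V/def2-TZVP//B3LYP-D3(BJ)/def2-SVP in the gas phase goes with the lower reaction energy between the separate, relaxed molecules of the two sides.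

Now the lengths at the transition state. For the bond closing between C1 and C4, in rising order of the length of C1-C4 at the transition state: the acetyl member, 2.28 Å; the vinyl member, 2.35 Å; the isopropyl member, 2.50 Å, and the ethyl member, 2.51 Å, about the same.

Does the C1-C4 distance at the transition state go along with the barrier?

Among the four members, in every pair that differs in both, the lower barrier in electronic energy above the separated molecules at ωB97M-V/def2-TZVP//B3LYP-D3(BJ)/def2-SVP in the gas phase goes with the longer C1-C4 distance at the transition state; in one further pair the barrier differs though that distance does not.

Now I set the two new bonds side by side within each member. In the acetyl member, C6-C8 at the transition state of the acetyl member, 2.50 Å, is longer than C1-C4, 2.28 Å. The vinyl member has its own pair: C6-C8 at the transition state of the vinyl member, 2.51 Å, is longer than C1-C4, 2.35 Å. I turn to ethyl, where C6-C8 at the transition state of the ethyl member, 2.50 Å, and C1-C4, 2.51 Å, are about the same. For isopropyl, C6-C8 at the transition state of the isopropyl member, 2.51 Å, and C1-C4, 2.50 Å, are about the same.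

I also want to say how far each bond has come, and for that, by bond order is meant the Wiberg bond order in the IAO basis, by charge the IAO charge, at B3LYP-D3(BJ)/def2-SVP. C1-C4 and C6-C8 are about equally far along at the transition state of the ethyl member. C1-C4 and C6-C8 are about equally far along at the transition state of the isopropyl member. Over the whole series, the transition state is early in all four members.

One more quantity remains: the charge on the methylene end. In the calculation, in rising order of the charge on C1 at the transition state: the ethyl member, -0.33 e, and the isopropyl member, -0.33 e, about the same; the vinyl member, -0.28 e; the acetyl member, -0.21 e.

Does the charge on C1 at the transition state go along with the barrier?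

Among the four members, in every pair that differs in both, the lower barrier in electronic energy above the separated molecules at ωB97M-V/def2-TZVP//B3LYP-D3(BJ)/def2-SVP in the gas phase goes with the more negative charge on C1 at the transition state; in one further pair the barrier differs though that charge does not.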